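`C[CH2:6][OH:9].C1COC(C[CH:4]=[O:2])O1>>C[CH:6]=[O:9].C1COC(C[CH2:4][OH:2])O1`

`C[CH2:6][OH:9].COC(C[CH:4]=[O:2])OC>>C[CH:6]=[O:9].COC(C[CH2:4][OH:2])OC`

The two reactions shown share their class: either one, taken from left to right as drawn, is an uncatalysed transfer of two hydrogens from an alcohol to a carbonyl group.

One group separates the two reactions: the 1,3-dioxolan-2-yl member bears a five-membered ring with two oxygen atoms, closed by a two-carbon bridge, where the dimethoxymethyl member bears one carbon with two separate methoxy groups. In each member, the left-hand side holds ethanol and an aldehyde that carries this group, and the right-hand side holds acetaldehyde and a primary alcohol that carries the same group. The labels apply alike to both members: C6 and O9 belong to ethanol, C4 and O2 to the aldehyde. The right-hand side has two bonds that the left-hand side lacks, H6-C4 and H9-O2, and H6-C6 and O9-H9 are gone. C6-O9 rises to a double bond, and C4-O2 drops to a single bond. The changed group stands not on C4 but on an atom next to it. A methylene carbon lies between C4 and the group's carbon that is bonded to two oxygen atoms, and that position is the same on the left-hand and right-hand sides.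

A difference of 1.0 kcal/mol or less is too close to call; above that, the lower reaction energy is the more negative or less positive one; what is compared throughout is the electronic reaction energy in the gas phase; a reaction energy is, for both members, the difference between the separate, relaxed molecules of the two sides, left-hand side subtracted from right-hand side; the structures of reactants and products were optimised once, at B3LYP-D3(BJ)/def2-SVP, and both levels use them.

At B3LYP/def2-SVP, -4.3 kcal/mol is computed as the reaction energy of the 1,3-dioxolan-2-yl member, -0.5 kcal/mol as that of the dimethoxymethyl member, so that the 1,3-dioxolan-2-yl member lies 3.8 kcal/mol lower.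

At B3LYP-D3(BJ)/def2-SVP the 1,3-dioxolan-2-yl member shows a reaction energy of -4.6 kcal/mol, the dimethoxymethyl member one of -0.9 kcal/mol, so that the 1,3-dioxolan-2-yl member lies 3.7 kcal/mol lower.

Subtracting the 1,3-dioxolan-2-yl member's reaction energy from the dimethoxymethyl member's gives the energy of a formal exchange: the dimethoxymethyl member's reaction forwards, the 1,3-dioxolan-2-yl member's backwards.

The 1,3-dioxolan-2-yl member's reaction energy shifts by -0.3 kcal/mol between B3LYP/def2-SVP and B3LYP-D3(BJ)/def2-SVP; the dimethoxymethyl member's shifts by -0.4 kcal/mol: the difference goes from +3.8 kcal/mol to +3.7 kcal/mol, a change of 0.1 kcal/mol.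

Within the class (249 counted pairs from 225 reactions), a reaction energy shifts by 0.6 kcal/mol in the median, a difference by 0.2 kcal/mol (sizes only); eight in ten differences change by 0.4 kcal/mol at most; ranking is possible at B3LYP/def2-SVP for 162 pairs: at B3LYP-D3(BJ)/def2-SVP the ranking comes out the same in 152, opposite in none, too close to call in 10; this pair is part of that count.

If a further pair from the class is to be judged, take the difference as it stands at B3LYP/def2-SVP and use that value at B3LYP-D3(BJ)/def2-SVP: eight pairs out of ten stay within 0.4 kcal/mol; the ranking is kept in 152 of 162 ranked pairs; for a single reaction energy the median shift is 0.6 kcal/mol, two times the difference's 0.2 kcal/mol or more; agreement between the two settings is counted; the accuracy of either level is a separate matter.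

This pair: a change of 0.1 kcal/mol in the difference, within the 0.4 kcal/mol that covers eight pairs in ten; and the 1,3-dioxolan-2-yl member keeps the lower reaction energy from B3LYP/def2-SVP to B3LYP-D3(BJ)/def2-SVP.

How often such an estimate holds was counted on some computed cases of the class; for further cases it may hold less often.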